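Look with me at the groups on the reacting atoms, here in the reaction as drawn: `FC(F)(F)[C:1]#[N+:9][S-:2].CO[C@H](C)[CH:7]=[O:4]>>CO[C@H](C)[C@@H:7]1[C:1](C(F)(F)F)=[N:9][S:2][O:4]1`. What sits on C1? A trifluoromethyl group, on a carbon that is triply bonded to N9. And what stands next to C7? C7 is the aldehyde carbon with its one hydrogen, and the carbon beside it is a stereocentre bearing a methoxy group and a methyl group. As drawn, from left to right, this step is a 1,3-dipolar cycloaddition of a nitrile sulfide to a carbonyl group. This way round is one of two ways in which these two partners could add; calculation alone does not settle which way such partners take in an experiment. You have two molecules on the left: the nitrile sulfide `FC(F)(F)[C:1]#[N+:9][S-:2]`, with a positive formal charge on N9 and a negative one on S2, and the aldehyde `CO[C@H](C)[CH:7]=[O:4]`, whose carbonyl group is C7 and O4. On the right you have one molecule, `CO[C@H](C)[C@H:7]1[O:4][S:2][N:9]=[C:1]1C(F)(F)F`, with a five-membered ring and no formal charges. Which bonds are new? C1-C7 forms, joining the nitrile carbon to the carbonyl carbon, and S2-O4 forms, joining the sulfur to the carbonyl oxygen. What becomes of the multiple bonds? C7-O4 drops to a single bond, and C1-N9, triple on the left, is a double bond on the right. C7 is a new stereocentre, drawn with a defined configuration. Throughout this class two molecules become one; energies, geometries and harmonic frequencies alike come from B3LYP-D3(BJ)/def2-SVP, gas phase; both reaction energies are taken between the separate, relaxed molecules of the two sides, the reactant side's energy being taken off the product side's. This step's reaction energy: -26.6 kcal/mol in electronic energy, -23.0 kcal/mol with zero-point energy; the correction is +3.6 kcal/mol. Every vibration keeps some energy even at absolute zero, its zero-point energy; where two molecules join, part of their translation and rotation turns into new vibrations, which add to the product side's zero-point energy. Whatever the class, over 22,029 computed steps in which two molecules become one, the largest with 28 non-hydrogen atoms, the middle one of the corrections is +4.5 kcal/mol; four in five stay between +3.4 kcal/mol and +5.6 kcal/mol; for a similar step of a class not counted here: add 4.5 kcal/mol to its electronic reaction energy; margin 1.1 kcal/mol. That count is mostly of cycloadditions, though, and a whole class of any kind can lie outside its margin. Among 63 counted steps of this class the median correction is +3.7 kcal/mol; +3.1 kcal/mol to +4.6 kcal/mol holds four in five; this step lies inside that range. To estimate the reaction energy with zero-point energy of a further step of this class, add 3.7 kcal/mol to its electronic reaction energy and allow 0.9 kcal/mol, as far as that range reaches from the median; what the margin covers is the correction's spread, not the error of a reaction energy. On this step the coarser rule gives -22.1 kcal/mol against -23.0 kcal/mol computed: 0.9 kcal/mol apart, inside the coarser rule's margin of 1.1 kcal/mol. The class's rule on this step: -26.6 kcal/mol plus 3.7 kcal/mol gives -22.9 kcal/mol, 0.1 kcal/mol from the computed -23.0 kcal/mol, inside the class's margin of 0.9 kcal/mol; the nearer estimate is the class's. With the geometries unchanged, a better level, ωB97M-V/def2-TZVP, gives this step an electronic reaction energy of -37.9 kcal/mol.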